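`O=[C:3]=[CH:1]F.CC(C)(C)OC[CH:5]=[O:4]`

Which bonds have to be made and broken between C1, C3, O4 and C5 in `O=[C:3]=[CH:1]F.CC(C)(C)OC[CH:5]=[O:4]>>CC(C)(C)OC[C@H:5]1[C@H:1](F)[C:3](=O)[O:4]1`?

The step drawn here, read from left to right, is a [2+2] cycloaddition of a ketene with a carbonyl compound to a beta-lactone.

C1-C5 forms, a new bond from C1 of the ketene to C5 of the aldehyde. C3-O4 forms, a new bond from the central ketene carbon to the aldehyde oxygen. C1-C3 drops to a single bond, and C5-O4 drops to a single bond.

What are the two molecules on the left? The ketene has C3 at its centre, doubly bonded to its own oxygen and to C1, and C1 carries one fluorine and one hydrogen. The other molecule is an aldehyde: C5 is doubly bonded to O4, carries one hydrogen, and is joined to a methylene group whose oxygen bears a tert-butyl group.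

What stands on the right? One molecule, built on a four-membered ring. In that ring C1 is bonded to C3, C3 to O4, O4 to C5, and C5 to C1. C3 is the carbonyl carbon of the lactone, with its double bond to the oxygen outside the ring.

Which ring atoms are stereocentres? C1 and C5, each bonded to four different groups, and the product is drawn with a defined configuration at both.

The geometries come from B3LYP-D3(BJ)/def2-SVP and stay the same at both levels; a reaction energy is the difference between the separate, relaxed molecules of the two sides; electronic energies in the gas phase are used throughout.

The reaction energy of this step is -47.6 kcal/mol at B3LYP-D3(BJ)/def2-SVP, -41.1 kcal/mol at B3LYP-D3(BJ)/def2-TZVP; the shift is +6.5 kcal/mol.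

In this class, with 383 steps counted, the median shift is +6.3 kcal/mol, with eight of ten between +5.4 kcal/mol and +7.4 kcal/mol; among those counted, this step lies inside that span.

For a further step of this class, its reaction energy at B3LYP-D3(BJ)/def2-SVP plus 6.3 kcal/mol stands for the one at B3LYP-D3(BJ)/def2-TZVP, allowing 1.1 kcal/mol, as far as that span reaches from the median; the margin is on the shift between the two levels alone, not on how accurate either level is.

Worked on this step, -47.6 kcal/mol plus 6.3 kcal/mol makes -41.3 kcal/mol; the calculation at B3LYP-D3(BJ)/def2-TZVP has -41.1 kcal/mol, a gap of 0.2 kcal/mol, inside the margin.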